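Which bonds change in the step `C=C[C:7](N)=[O:4].C[CH2:8][CH2:9][NH2:5]>>[NH:5]=[CH2:9].C=C[C:7](N)([OH:4])[CH2:8]C`, and what margin belongs to its barrier? As drawn, C7 in `C=C[C:7](N)=[O:4]` is a carbonyl carbon: it bears O4 by a double bond, an amino group and a vinyl group. In `C[CH2:8][CH2:9][NH2:5]`, a straight chain of three carbons ends in an amino group: N5 bears H5 and a second hydrogen and is bonded to the methylene carbon C9, and the neighbouring methylene carbon, C8, bears the methyl group that ends the chain. The bonds that change in this step: a carbon-carbon bond forms, a hydrogen-oxygen bond forms, a carbon-carbon bond breaks, a hydrogen-nitrogen bond breaks, a carbon-nitrogen single bond becomes a double bond and a carbon-oxygen double bond becomes a single bond; the members of its class, steps that start from two molecules, drawn from a public data set and recomputed here, share this pattern. The sorting looks at the changing bonds and at which of them share an atom, at nothing beyond in the molecules; the members hold up to 10 non-hydrogen atoms. C9-C8 breaks, cutting the chain between its two methylene carbons, and N5-H5 breaks at the amino end. C8-C7 forms, joining C8 to the carbonyl carbon, and H5-O4 forms at the carbonyl oxygen. C7-O4 drops to a single bond, and C9-N5 rises to a double bond. At the saddle point the reacting atoms C8, C7, O4, H5, N5 and C9 form a ring of six atoms. One product, `[CH2:9]=[NH:5]`, is an imine in which N5 now bears a single hydrogen. The other, `C=C[C:7](N)([OH:4])[CH2:8]C`, has C7 as a saturated carbon bearing a hydroxyl group, the amino group, the vinyl group and an ethyl group attached through C8. The two barriers told here count from the separated molecules; in this class two molecules meet at the saddle point; all at B3LYP-D3(BJ)/def2-SVP, geometries and harmonic frequencies too, as ideal gases at 298.15 K and 1 atm each. Zero-point energy, thermal enthalpy and entropy all change on the way up; the first two changes, and minus the temperature times the third, make the electronic barrier a free energy of activation. For this step the calculation gives 76.8 kcal/mol in electronic energy and 85.9 kcal/mol in free energy: its correction is +9.1 kcal/mol. At the saddle point the two partners travel and tumble as one body; the free motion that is lost shows in the entropy term, +12.6 kcal/mol by itself. 92 steps of the class are counted: their median correction is +11.3 kcal/mol, and four of five run from +9.6 kcal/mol to +12.6 kcal/mol; this step's correction lies under that range. The rule to carry over: electronic barrier plus 11.3 kcal/mol gives the barrier in free energy, within 1.7 kcal/mol for at least four in five counted steps. For this step the sum is 88.1 kcal/mol, the computed barrier 85.9 kcal/mol: a gap of 2.2 kcal/mol, outside the margin. B3LYP-D3(BJ)/def2-SVP puts this step's electronic barrier too low: on the same geometries ωB97M-V/def2-TZVP gives 89.6 kcal/mol.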